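In `CN[C@@H:8](CO)[C:4]#[N:5]>>CN[C@@H:8](CO)[N+:5]#[C-:4]` the bond to be made is C8-N5 and the bond to be broken is C8-C4. In this step a carbon-nitrogen bond forms and a carbon-carbon bond breaks; the steps of its class, steps that start from one molecule, taken from two public data sets and computed anew, all share this pattern of bonds between the same elements. The class takes in which changing bonds share an atom and leaves out all else in a structure; in size the members go up to 10 non-hydrogen atoms. The reactant is an open-chain nitrile with seven non-hydrogen atoms and no ring. Its reacting carbon, C8, is a stereocentre with four different substituents: a hydrogen, a methylamino group attached through its nitrogen, a hydroxymethyl group attached through its methylene carbon, and the cyano group attached through C4. The methylamino nitrogen bears one hydrogen, and the hydroxymethyl group ends in a hydroxyl group. Within the cyano group, C4 is joined to N5 by a triple bond, and N5 is the terminal atom of the chain, bonded to nothing else. Neither C4 nor N5 carries a formal charge in the reactant. The product is an isocyanide: its new bond, C8-N5, gives N5 a formal positive charge between C8 and C4, and C4 is now the chain end, bound to N5 alone and bearing a formal negative charge. Reactant and product are isomers, with no atom gained or lost. Barriers from the minimum at the reactant end of the path, in electronic energy, in the gas phase, on geometries optimised at B3LYP-D3(BJ)/def2-SVP. Between B3LYP-D3(BJ)/def2-SVP and ωB97M-V/def2-TZVP this step's barrier moves by -2.3 kcal/mol: from 48.9 kcal/mol to 46.6 kcal/mol. In its class, 297 steps computed alike, the same change comes to -1.9 kcal/mol in the median and to between -5.2 kcal/mol and +5.7 kcal/mol in eight of ten: this step lies inside that span. The class moves by -1.9 kcal/mol in the median, by less than its allowance; on a single step the median may help or not; for a next step computed alike expect the barrier at ωB97M-V/def2-TZVP within 7.6 kcal/mol of its barrier at B3LYP-D3(BJ)/def2-SVP plus the class's median: the sum lay that near in eight of ten or more of the steps counted. Taken as it is, this step's barrier at B3LYP-D3(BJ)/def2-SVP misses the one at ωB97M-V/def2-TZVP by 2.3 kcal/mol; with the median added the sum reads 47.0 kcal/mol and misses by 0.4 kcal/mol: within the allowance. This step is itself among the 297 steps counted.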